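Structures first: `COC(=O)[C:7]1=[C:4](c2ccoc2)[C@H:8]2O[C@@H:9]1[CH:5]=[CH:6]2>>COC(=O)[c:7]1[c:4](-c2ccoc2)[cH:8]o[cH:9]1.[CH:6]#[CH:5]`. The ester group sits on C7 and a furan ring on C4, and a double bond joins these two carbons. Next door are C9, bonded to C7, and C8, bonded to C4. Each of those two carries one hydrogen, and one oxygen bridges them. C8 is also tied to C6 and C9 to C5, while C5 and C6 share a double bond and bear hydrogens alone. Comparing the two sides of the arrow, C8-C6 and C9-C5 break. C5 and C6 leave as the alkyne, and what stays behind is a furan ring with the ester on C7 and the other furan on C4. C8-C4 gains double-bond character, and so does C7-C9, while C4-C7 loses double-bond character and C5-C6 becomes a triple bond.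

As drawn, from left to right, this step is a retro-Diels-Alder loss of an alkyne from a 7-oxanorbornadiene to a furan.

Note to self: one saddle point can be quoted as several barriers, so each number gets written down with its zero and its level. Only one molecule goes in, so the count has no complex of two partners to start from. How high is the saddle point above the reactant? What does the count give from the minimum at the end of the path? How far does the number move between levels on the same geometries? And where does the step end in energy?

For the convention, unless something else is named, an energy here is an electronic energy at ωB97M-V/def2-TZVP on geometries from B3LYP-D3(BJ)/def2-SVP in the gas phase, and a barrier is counted from the reactant at its lowest located minimum. For this saddle point the calculation finds a barrier of 43.5 kcal/mol in electronic energy above the reactant at its lowest located minimum at ωB97M-V/def2-TZVP//B3LYP-D3(BJ)/def2-SVP in the gas phase. Counting from the other starting point, the step shows a barrier of 43.5 kcal/mol in electronic energy above the minimum at the reactant end of the path at ωB97M-V/def2-TZVP//B3LYP-D3(BJ)/def2-SVP in the gas phase.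

Now the levels, one saddle point throughout. With the saddle point and the minima on both sides kept as optimised at B3LYP-D3(BJ)/def2-SVP, the barrier in electronic energy above the reactant at its lowest located minimum in the gas phase comes to 39.4 kcal/mol at B3LYP-D3(BJ)/def2-SVP, 43.1 kcal/mol at M06-2X/6-31G(d), 39.9 kcal/mol at M06-2X/def2-TZVP, 45.9 kcal/mol at ωB97X-D/def2-SVP and 43.5 kcal/mol at ωB97M-V/def2-TZVP. Set against the level of the geometries themselves, going from B3LYP-D3(BJ)/def2-SVP to M06-2X/6-31G(d)//B3LYP-D3(BJ)/def2-SVP, in electronic energy in the gas phase, raises the barrier, counted from the reactant at its lowest located minimum, by 3.7 kcal/mol. Next to that, going from B3LYP-D3(BJ)/def2-SVP to M06-2X/def2-TZVP//B3LYP-D3(BJ)/def2-SVP, in electronic energy in the gas phase, moves the barrier, counted from the reactant at its lowest located minimum, by 0.5 kcal/mol, which counts as about the same. And in the same way, going from B3LYP-D3(BJ)/def2-SVP to ωB97X-D/def2-SVP//B3LYP-D3(BJ)/def2-SVP, in electronic energy in the gas phase, raises the barrier, counted from the reactant at its lowest located minimum, by 6.5 kcal/mol.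

Now the far end of the step, furan plus alkyne. The step has a 16.6 kcal/mol reaction energy in electronic energy between the minima at the two ends of the path at ωB97M-V/def2-TZVP//B3LYP-D3(BJ)/def2-SVP in the gas phase. The path shows a 15.1 kcal/mol reaction energy in electronic energy between the minima at the two ends of the path at B3LYP-D3(BJ)/def2-SVP in the gas phase.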